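Give one diene and one dienophile four ways to meet: what then separates the four transition states?

Start with the partners, labels on the reacting atoms: the diene `FC(F)(F)/[CH:9]=[CH:8]/[CH:5]=[CH2:3]` and the dienophile `O=C[C:2](Cl)=[CH2:1]`. What can you read off them? The diene ends in C3, a methylene end, and in C9, which bears the trifluoromethyl group. Its two inner carbons are C5 and C8. On the dienophile, C1 is the methylene end, and C2 bears both the chlorine and the formyl group.

Which bonds must form? Each end of the diene has to bond to one carbon of the dienophile, and you have two ways to pair them. C3 can bond to C2 and C9 to C1. That is the meta pairing, drawn here for the exo meta path: `FC(F)(F)/[CH:9]=[CH:8]/[CH:5]=[CH2:3].O=C[C:2](Cl)=[CH2:1]>>O=C[C@:2]1(Cl)[CH2:3][CH:5]=[CH:8][C@@H:9](C(F)(F)F)[CH2:1]1`. Or C3 can bond to C1 and C9 to C2. That is the ortho pairing, drawn here for the endo ortho path: `FC(F)(F)/[CH:9]=[CH:8]/[CH:5]=[CH2:3].O=C[C:2](Cl)=[CH2:1]>>O=C[C@@:2]1(Cl)[C@@H:9](C(F)(F)F)[CH:8]=[CH:5][CH2:3][CH2:1]1`. Either way you get a six-membered ring. In the same step, C5-C8 rises to a double bond, C3-C5 drops to a single bond, C8-C9 drops to a single bond, and C2-C1 drops to a single bond.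

Each pairing holds a second fork. The formyl group on the dienophile can point towards the diene's two inner carbons, which is endo, or away from them, which is exo. Four paths result: exo meta, endo ortho, endo meta and exo ortho. On each of them the reacting atoms form a ring of six atoms.

Three questions stand open. How far has each path come at its transition state? How high is each barrier? Which of the two new bonds has come further on each path?

You need two conventions. Here, by bond order is meant the Wiberg bond order in the IAO basis, by charge the IAO charge, at B3LYP-D3(BJ)/def2-SVP. For the energies, unless something else is named, barriers are counted from the separated molecules and given in electronic energy, in the gas phase, at ωB97M-V/def2-TZVP//B3LYP-D3(BJ)/def2-SVP.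

Begin with the exo meta path, where C3 meets C2. On average the two forming bonds stand at 34% of their change in bond order at the transition state of the exo meta path. This path has a 17.2 kcal/mol barrier in electronic energy above the separated molecules at ωB97M-V/def2-TZVP//B3LYP-D3(BJ)/def2-SVP in the gas phase on the exo meta path.

Turn to the endo ortho path, where C3 meets C1. On average the two forming bonds stand at 33% of their change in bond order at the transition state of the endo ortho path. This path has a 16.8 kcal/mol barrier in electronic energy above the separated molecules at ωB97M-V/def2-TZVP//B3LYP-D3(BJ)/def2-SVP in the gas phase on the endo ortho path.

Now take the endo meta path, with the meta pairing again. On average the two forming bonds stand at 34% of their change in bond order at the transition state of the endo meta path. It comes to a 16.6 kcal/mol barrier in electronic energy above the separated molecules at ωB97M-V/def2-TZVP//B3LYP-D3(BJ)/def2-SVP in the gas phase on the endo meta path.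

Then comes the exo ortho path, with the ortho pairing again. On average the two forming bonds stand at 34% of their change in bond order at the transition state of the exo ortho path. It comes to an 18.1 kcal/mol barrier in electronic energy above the separated molecules at ωB97M-V/def2-TZVP//B3LYP-D3(BJ)/def2-SVP in the gas phase on the exo ortho path.

Where do these saddle points stand along the way? The transition state is early in all four paths.

Now set the paths next to each other. For the two endo paths, the barrier in electronic energy above the separated molecules at ωB97M-V/def2-TZVP//B3LYP-D3(BJ)/def2-SVP in the gas phase of the endo meta path and that of the endo ortho path lie 0.2 kcal/mol apart, which counts as about the same. The endo meta path and the endo ortho path lie too close to name a winner.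

What about the two exo paths? The barrier in electronic energy above the separated molecules at ωB97M-V/def2-TZVP//B3LYP-D3(BJ)/def2-SVP in the gas phase on the exo meta path, 17.2 kcal/mol, and that on the exo ortho path, 18.1 kcal/mol, are about the same. And within the ortho pairing? The barrier in electronic energy above the separated molecules at ωB97M-V/def2-TZVP//B3LYP-D3(BJ)/def2-SVP in the gas phase on the exo ortho path, 18.1 kcal/mol, is higher than that on the endo ortho path, 16.8 kcal/mol. Within the meta pairing, the barrier in electronic energy above the separated molecules at ωB97M-V/def2-TZVP//B3LYP-D3(BJ)/def2-SVP in the gas phase of the endo meta path and that of the exo meta path lie 0.6 kcal/mol apart, which counts as about the same. Across the four paths, the calculation comes to a range of 1.5 kcal/mol between the lowest and the highest value of the barrier in electronic energy above the separated molecules at ωB97M-V/def2-TZVP//B3LYP-D3(BJ)/def2-SVP in the gas phase in the series.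

Which new bond has come further at each transition state? In the meta pairing, at the transition state of the exo meta path, C3-C2 is less advanced than C9-C1, and at the transition state of the endo meta path, C3-C2 is less advanced than C9-C1. In the ortho pairing, at the transition state of the exo ortho path, C3-C1 is further along than C9-C2, and at the transition state of the endo ortho path, C9-C2 is less advanced than C3-C1.

How evenly do the two new bonds share the change? In rising order of the synchronicity at the transition state: the endo ortho path, 0.45; the exo ortho path, 0.52; the endo meta path, 0.64, and the exo meta path, 0.64, about the same.

And the products, once the rings are closed? In rising order of the reaction energy in electronic energy between the separate, relaxed molecules of the two sides at ωB97M-V/def2-TZVP//B3LYP-D3(BJ)/def2-SVP in the gas phase: the endo meta path, -49.8 kcal/mol, and the exo meta path, -49.8 kcal/mol, about the same; the exo ortho path, -46.0 kcal/mol, and the endo ortho path, -45.7 kcal/mol, about the same.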